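In `C/[N:5]=[C:9](\c1ccc(-c2cccnc2)cc1)[N:4]=[N+:3]=[N-:7]>>C[n:5]1[c:9](-c2ccc(-c3cccnc3)cc2)[n:4][n:3][n:7]1` one bond has to be made, N5-N7, and no bond has to be broken outright. N5-C9, C9-N4 and N3-N7 all stay in place and change in order: C9-N4 gains double-bond character, while N5-C9 and N3-N7 give up bond order.

What I have on the page is an imidoyl azide: a carbon-nitrogen double bond, N5-C9, with an azide group attached to C9 through N4. N5 carries a methyl group. C9 carries the aryl group, a phenyl ring with a pyridyl group at its para position. The double bond is drawn with the methyl group on the same side as the aryl group, and so opposite the azide.

Now walk along the chain: N5, C9, N4, N3, N7. That makes five atoms, and the two ends are N5 and N7. Joining the ends closes a ring, and N5-N7 is the one new bond of the step. The azide is drawn with a formal positive charge on N3 and a formal negative charge on N7, the terminal nitrogen, which is bonded to N3 alone.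

The product is a tetrazole: a five-membered ring of four nitrogens and one carbon, with the methyl group on one ring nitrogen and the aryl group on the carbon next to it. As drawn, it carries no formal charges. No hydrogen moves and no atom enters or leaves, so reactant and product are isomers. The two rings of the aryl group stand outside the change: none of their bonds is among those that react.

How high is the barrier to closing this ring?

Each number in a solvent rests on single points at the gas-phase geometries, in electronic energy at B3LYP-D3(BJ)/def2-SVP, and is set against the gas phase; the barrier is counted from the minimum at the reactant end of the path; up to 0.5 kcal/mol counts as about the same. In the calculation this step has a barrier of 13.0 kcal/mol in the gas phase. N5 keeps its methyl group throughout the step. In acetonitrile the conductor-like model lowers the barrier by 0.6 kcal/mol and SMD lowers it by 1.3 kcal/mol. C9 keeps its aryl group throughout the step. In toluene the conductor-like model lowers the barrier by 0.3 kcal/mol and SMD lowers it by 1.0 kcal/mol: the first counts as about the same as in the gas phase. N7 ends up bonded to both N3 and N5. In the conductor-like model the barrier comes out about the same in acetonitrile and in toluene: 0.3 kcal/mol apart. By charge is meant the IAO charge. The labelled atoms are N5, C9, N4, N3 and N7, the drawn chain from the methyl-bearing nitrogen to the terminal nitrogen of the azide, and the bonds that change at them are N5-N7, which forms, and N5-C9, C9-N4 and N3-N7, which change in order. The labelled atoms bear 0.24 e less charge, whatever its sign, at the transition state than at the reactant end of the path. In every 100 steps computed alike whose labelled atoms bear over 0.10 e less charge, signs aside, at the transition state, acetonitrile in the conductor-like model lowers the barrier in 31, raises it in 34 and leaves it about the same in 35: this step belongs to the 31 with the lower barrier; in SMD acetonitrile lowers this step's barrier.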